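Student: How close can one get to the barrier and the transition-state geometry of this carbon shift by looking at the structures alone?

Let us begin with what the forecaster had to go on. It saw the drawn reaction, `[H]/N=C\[C:1](=C)[C:8](=[CH2:3])[NH2:4]>>[H]/N=C\[C:1](=C)[CH2:3][C-:8]=[NH2+:4]`, the list of bonds that change, the method and the medium. It saw no energy, no distance and no bond order from the calculation.

The drawings themselves say a good deal. In the reactant `[H]/N=C\[C:1](=C)[C:8](=[CH2:3])[NH2:4]`, C8 carries the terminal methylene C3, the amino nitrogen N4 and the carbon C1. C1 in turn bears a methylene group of its own and the imine carbon. In the product `[H]/N=C\[C:1](=C)[CH2:3][C-:8]=[NH2+:4]`, C1 is attached to C3, and C8 keeps only two neighbours, C3 and N4. The bond C1-C3 forms and the bond C8-C1 breaks. C8 is drawn with a formal negative charge and N4 with a formal positive one. The double bond C8-C3 drops to a single bond, and C8-N4 rises to a double bond.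

From this the forecaster reasoned that the product is a divalent carbon supported by its neighbouring nitrogen. It reasoned that the reverse shift would be the easy direction, so the forward step should cost a great deal of energy. The forecaster thought that donation from the amino group would soften this cost. The barrier was expected to lie somewhat above the energy of the product. For the geometry, the forecaster pictured C1 bridging C8 and C3 in a three-membered arrangement. Because the step was thought to run against the energy, the forecaster concluded that the transition state should be late. The new bond was expected to be fairly well made there, and the old bond was expected to be stretched well past its starting length. The forecaster inferred that the forming bond would be a little shorter than the breaking one.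

Now to the calculation, starting with the geometry. Three of the four labelled atoms, C1, C3 and C8, form the ring at the saddle point, and N4 stands outside it. The optimised saddle point has a single imaginary frequency of 462i cm-1. For the forming bond it shows a C1-C3 distance of 1.73 Å at the transition state, on the way to a C1-C3 distance of 1.52 Å at the product end of the path. On this distance, the blind forecast of 1.90 Å for C1-C3 at the transition state is 0.17 Å longer than the calculated value.

The breaking bond comes next. It starts from a C8-C1 distance of 1.49 Å at the reactant end of the path, and the saddle point has a C8-C1 distance of 1.59 Å at the transition state. The forecast of 2.05 Å for C8-C1 is 0.46 Å longer than the calculated value. The guess that the forming bond would be a little shorter than the breaking one does not hold: at the saddle point C1-C3 is the longer of the two.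

How far have the two bonds come? A word on definitions: bond orders are Wiberg bond orders in the IAO basis and charges are IAO charges, at B3LYP-D3(BJ)/def2-SVP. By this measure C1-C3 stands at 60% of its change in bond order at the transition state, while C8-C1 stands at 28% of its change in bond order. The motion along the imaginary mode is shared out likewise: C1-C3 makes up 79% of the stretching of the two forming and breaking bonds in the imaginary mode. The average is what places the saddle point on the path: the two forming and breaking bonds have made 44% of their change in bond order on average at the transition state. As to where that leaves the transition state, the blind forecast that the transition state would be late does not hold: this is a central transition state.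

That leaves the energies, and here a convention is needed: barriers are counted from the minimum at the reactant end of the path; unless something else is named they are given in electronic energy, in the gas phase, at ωB97M-V/def2-TZVP//B3LYP-D3(BJ)/def2-SVP. The product end of the path lies at a reaction energy of 34.5 kcal/mol in electronic energy between the minima at the two ends of the path at ωB97M-V/def2-TZVP//B3LYP-D3(BJ)/def2-SVP in the gas phase. For the climb itself, the three functionals can be set side by side: with the saddle point and the minima on both sides kept as optimised at B3LYP-D3(BJ)/def2-SVP, the barrier in electronic energy above the minimum at the reactant end of the path in the gas phase comes to 64.9 kcal/mol at B3LYP-D3(BJ)/def2-SVP, 65.3 kcal/mol at M06-2X/def2-TZVP and 66.4 kcal/mol at ωB97M-V/def2-TZVP. Regarding the height of the climb, the blind forecast of 52.0 kcal/mol for the barrier in electronic energy above the minimum at the reactant end of the path at ωB97M-V/def2-TZVP//B3LYP-D3(BJ)/def2-SVP in the gas phase lies 14.4 kcal/mol under the calculated value.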